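Start at the reactant end of the path, before any bond has started to change, with the reaction as drawn: `O=[c:4]1[o:2][c:3](-c2cccc(OC(F)(F)F)c2)[n:9][s:8]1>>O=[C:4]=[O:2].FC(F)(F)Oc1cccc([C:3]#[N+:9][S-:8])c1`. As drawn, from left to right, this step is a loss of carbon dioxide from a 1,3,4-oxathiazol-2-one to a nitrile sulfide.

The left side is one neutral molecule built on a five-membered ring. Going round it: C4, O2, C3, N9, S8, and back to C4. C4 is the carbonyl carbon: it carries an unlabelled oxygen outside the ring and is bonded in the ring to O2 and S8. C3 is bonded to O2 and N9 and carries the one substituent on the ring, an aryl group. N9 and S8 carry no substituent, and no ring atom has a hydrogen. The aryl group is a benzene ring joined to C3 by one of its carbons, with a trifluoromethoxy group meta to that carbon: an oxygen links the benzene ring to a carbon with three fluorines. That group sits on none of the labelled atoms.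

The right side is two molecules. One is carbon dioxide, made of C4, O2 and the carbonyl oxygen that C4 already carried. The other is the nitrile sulfide: C3, N9 and S8 in a chain, with the aryl group on C3, a triple bond drawn between C3 and N9, a formal plus charge on N9 and a formal minus charge on S8.

Now the bookkeeping. Two bonds break, both in the ring: C3-O2 breaks and S8-C4 breaks. These two bonds share no atom; they stand on either side of the pair O2 and C4, and that pair leaves as part of carbon dioxide. The cuts divide the ring into a piece of two ring atoms and a piece of three. No bond forms between atoms that were apart. The other two changes are in bonds that survive. C4-O2 rises to a double bond, so C4 ends with two double bonds to oxygen. C3-N9 is drawn as a double bond in the ring and as a triple bond on the right. The nitrogen-sulfur bond stands on both sides, and so does the bond from C3 to the aryl group.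

Counted from the minimum at the reactant end of the path, the energies are electronic, at B3LYP-D3(BJ)/def2-SVP in the gas phase; how far a bond has come is measured by the share made of its change in Wiberg bond order from end to end of the path. The barrier comes to 34.9 kcal/mol, the reaction energy to +9.1 kcal/mol. The saddle point in numbers: C3-O2 2.04 Å (bond order 0.27) and S8-C4 2.22 Å (bond order 0.51). 62%: so far, on the mean, the two breaking bonds have come at the saddle point; over 44 steps of the class, computed alike, the median is 62%, and the middle eight tenths run from 61% to 63%: this step lies at that median. These steps split at their median reaction energy, +8.6 kcal/mol: the less uphill half has its saddle points at a median of 62%, the other half at 62%: within a point of each other: in this class the two halves do not part; this step is of the more uphill half. Beside two other classes computed alike, from the most downhill on, each with its median reaction energy and the median of how far the bonds have come at its saddle points: a 1,3-dipolar cycloaddition of a nitrile imine to an alkene, 273 steps: -56.0 kcal/mol, 23%; a 1,3-dipolar cycloaddition of a nitrone to an alkene, 415 steps: -20.9 kcal/mol, 39%; this step's class, 44 steps: +8.6 kcal/mol, 62%. In 100 of every 100 steps of this step's class the bond that stands in C3-O2's place is further along at the saddle point than the one in S8-C4's, in 0 the other way round; in 0 the two are level or no call can be made; in this step C3-O2 is the further along. Eight of ten or more of the steps of this step's class keep within one point of its median; allow for as much on a next step of the class. On the same geometries the more reliable ωB97M-V/def2-TZVP gives this step a barrier of 42.8 kcal/mol and a reaction energy of +18.2 kcal/mol. At ωB97M-V/def2-TZVP the median reaction energy for this step's class would be about +18 kcal/mol in place of +8.6 kcal/mol.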